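The question is how high the barrier of the step `[N-:8]=[N+:2]=[O:1].C[C:6](C1CC1)=[CH2:3]>>C[C@@:6]1(C2CC2)[O:1][N:2]=[N:8][CH2:3]1` lies and what its transition state looks like.

On sight of these structures the forecaster judged nitrous oxide a sluggish partner for this alkene. As drawn, from left to right, this step is a 1,3-dipolar cycloaddition of nitrous oxide to an alkene. Partner A is `[N-:8]=[N+:2]=[O:1]`, which bears O1, N2 and N8, and partner B is `[CH2:3]=[C:6](C)C1CC1`, which bears C3 and C6. In the drawing N2 stands between O1 and N8, so O1 and N8 are the two ends of partner A, and C3 and C6 are the two ends of the double bond of partner B. C6 bears the methyl and cyclopropyl groups, and C3 is the methylene end. Two bonds form, O1-C6 and N8-C3, and they close a ring of five atoms in the product. C6-C3 drops to a single bond, and O1-N2 drops to a single bond.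

The forecaster reasoned that the frontier orbitals of nitrous oxide lay low and that its structure was strongly stabilised. The forecaster concluded that these two traits would make the climb costly. The forecaster thought C3 the nucleophilic end of the alkene. It reasoned that the methyl and cyclopropyl groups would push electron density toward C3 and would stabilise positive character at C6. The forecaster judged N8 the electrophilic end of nitrous oxide. It expected N8-C3 to be short and well developed at the saddle point, and it expected O1-C6 to stay long. The forecaster pictured heavy bending of the linear nitrous oxide and pyramidalisation at the alkene carbons before bonding would pay off. From this the forecaster judged the transition state to be central.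

The calculation locates a saddle point with a single imaginary frequency of 439i cm-1, and the path runs in one stage. For the oxygen-carbon contact, the optimised structure has O1-C6 measuring 2.17 Å at the transition state. The forecast of 2.40 Å for O1-C6 is 0.23 Å longer than the calculated value. The nitrogen-carbon contact appears as N8-C3 measuring 1.99 Å. The forecast of 2.10 Å for N8-C3 is 0.11 Å longer than the calculated value and counts as a hit. The product itself has O1-C6 measuring 1.46 Å at the product end of the path and N8-C3 measuring 1.47 Å.

Now the energy. Unless something else is named, an energy here is an electronic energy at ωB97M-V/def2-TZVP on geometries from B3LYP-D3(BJ)/def2-SVP in the gas phase and a barrier is counted from the separated molecules. The orbitals of the separate partners place the HOMO of partner B at -6.6 eV at B3LYP-D3(BJ)/def2-SVP and the LUMO of partner A at -0.5 eV at B3LYP-D3(BJ)/def2-SVP. Of the two frontier pairings, the gap from the HOMO of partner B to the LUMO of partner A at B3LYP-D3(BJ)/def2-SVP, 6.1 eV, is smaller than the gap from the HOMO of partner A to the LUMO of partner B at B3LYP-D3(BJ)/def2-SVP, 9.8 eV. Split by partner, the 34.2 kcal/mol of electronic energy to distort partner A, the 8.7 kcal/mol of electronic energy to distort partner B and the electronic interaction energy of -21.4 kcal/mol between them add up to the barrier of 21.5 kcal/mol in electronic energy above the separated molecules at B3LYP-D3(BJ)/def2-SVP in the gas phase. Between the two ends of the step lies a reaction energy of -14.7 kcal/mol at ωB97M-V/def2-TZVP//B3LYP-D3(BJ)/def2-SVP in the gas phase, in electronic energy, between the separate, relaxed molecules of the two sides. For the barrier itself, with the saddle point and the minima on both sides kept as optimised at B3LYP-D3(BJ)/def2-SVP, the barrier in electronic energy above the separated molecules in the gas phase comes to 21.5 kcal/mol at B3LYP-D3(BJ)/def2-SVP, 22.2 kcal/mol at PBE0-D3(BJ)/def2-SVP, 24.6 kcal/mol at PBE0-D3(BJ)/def2-TZVP, 29.8 kcal/mol at ωB97X-D/def2-TZVP and 27.3 kcal/mol at ωB97M-V/def2-TZVP. The blind forecast of 31.0 kcal/mol for the barrier in electronic energy above the separated molecules at ωB97M-V/def2-TZVP//B3LYP-D3(BJ)/def2-SVP in the gas phase lies 3.7 kcal/mol over the calculated value.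

There remains the look of the transition state. By bond order is meant the Wiberg bond order in the IAO basis, by charge the IAO charge, at B3LYP-D3(BJ)/def2-SVP. In the new bonds, the bond order of N8-C3 at the transition state, 0.46, is larger than that of O1-C6, 0.27. Along the imaginary mode, O1-C6 makes up 36% of the stretching of the two forming bonds in the imaginary mode, and N8-C3 makes up 64% of the stretching of the two forming bonds in the imaginary mode. Inside the partners the saddle point has O1-N2 with a bond order of 1.39 at the transition state, C6-C3 with a bond order of 1.45 and N8-N2 with a bond order of 2.07. Turning to the two forming bonds, O1-C6 has covered 31% of the way to its product bond order, and N8-C3 has covered 46% of the way to its product bond order. On average the two forming bonds stand at 38% of their change in bond order. The blind forecast that the transition state would be central does not hold: the saddle point is early.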